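In `C[SiH:5](C)[CH2:7]/[CH:3]=[CH:2]/C1OCCO1>>C[SiH:5](C)[C@H:2](C1OCCO1)[CH:3]=[CH2:7]`, the bond Si5-C2 has to be made and the bond Si5-C7 has to be broken. As drawn, from left to right, this step is a 1,3-silyl shift of an allylsilane. Si5 carries two methyl groups and one hydrogen on both sides of the arrow. In the reactant it is joined to the methylene carbon C7, and C7 is joined to C3, which shares a double bond with C2. The molecule also holds a five-membered ring with two ring oxygen atoms. This ring stands on C2 on both sides of the arrow, and its own bonds are untouched in the drawing. In the product Si5 is joined to C2, and C2 carries four different groups: a hydrogen, Si5, C3 and the ring carbon. The double bond has moved as well: C7-C3 rises to a double bond, and C3-C2 drops to a single bond. C7 thereby becomes a methylene end. Reactant and product are isomers, and Si5 thus has to pass from one end of the three-carbon chain C7, C3, C2 to the other.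

Energies enter next: barriers are counted from the minimum at the reactant end of the path; unless something else is named they are given in electronic energy, in the gas phase, at B3LYP-D3(BJ)/def2-SVP. For the bonds, bond orders are Wiberg bond orders in the IAO basis and charges are IAO charges. How far does Si5 stand from C2 and from C7 at a point on the way up to the transition state? At 26% of the stretch of the path in which the bonds change the electronic energy at B3LYP-D3(BJ)/def2-SVP in the gas phase is 38.7 kcal/mol above the minimum at the reactant end of the path, with Si5-C2 at 2.64 Å (bond order 0.06), Si5-C7 at 2.05 Å (0.62). C3 stands between C7 and C2 in the chain, and Si5 has to cross over it. Where does the transition state lie? The transition state lies at 52% of the stretch of the path in which the bonds change. How high is that transition state? The calculation finds a barrier of 49.3 kcal/mol in electronic energy above the minimum at the reactant end of the path at B3LYP-D3(BJ)/def2-SVP in the gas phase. Right beside it stands a barrier of 47.4 kcal/mol in electronic energy above the minimum at the reactant end of the path at ωB97M-V/def2-TZVP//B3LYP-D3(BJ)/def2-SVP in the gas phase. How far have the bond changes come at the transition state? Judged by how far the bond changes have come at the transition state, 50% on average (under 40% early, over 60% late), the transition state is central; the per cent of the stretch says where it lies on the way, which is another measure. Along the path the bonds change in one stage. Si5 remains the atom to watch, with C7 at one end of the chain and C2 at the other. What are the distances from Si5 to C2 and to C7 on the descending side of the path? At 75% of the stretch of the path in which the bonds change the electronic energy at B3LYP-D3(BJ)/def2-SVP in the gas phase is 40.2 kcal/mol above the minimum at the reactant end of the path, with Si5-C2 at 2.16 Å (bond order 0.55), Si5-C7 at 2.59 Å (0.08). The point at 75% of that stretch is not the path's end: its energy stands 41.3 kcal/mol above the minimum at the product end of the path. The step has a reaction energy in electronic energy between the minima at the two ends of the path at B3LYP-D3(BJ)/def2-SVP in the gas phase that comes to -1.1 kcal/mol.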